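Question: for `c1ccc(CC[C:3]#[CH:6])cc1.C[S:8][OH:4]>>C[S@:8](/[CH:6]=[CH:3]/CCc1ccccc1)=[O:4]`, which bonds change, how far has each come at the transition state, and how high is the barrier?

The frontier orbitals belong to two molecules: partner A is `[CH:6]#[C:3]CCc1ccccc1`, which bears C3 and C6, and partner B is `C[S:8][OH:4]`, which bears O4, S8 and H4. The calculation places the HOMO of partner A at -6.7 eV at B3LYP-D3(BJ)/def2-SVP and the LUMO of partner A at -0.3 eV at B3LYP-D3(BJ)/def2-SVP. Partner B has the HOMO of partner B at -6.1 eV at B3LYP-D3(BJ)/def2-SVP and the LUMO of partner B at -0.1 eV at B3LYP-D3(BJ)/def2-SVP. Which pairing of an occupied with an empty orbital lies closer? The gap from the HOMO of partner A to the LUMO of partner B at B3LYP-D3(BJ)/def2-SVP, 6.6 eV, is larger than the gap from the HOMO of partner B to the LUMO of partner A at B3LYP-D3(BJ)/def2-SVP, 5.8 eV.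

As drawn, from left to right, this step is a syn addition of a sulfenic acid to an alkyne over five centres, giving the vinyl sulfoxide.

The drawn structures name the bonds at stake. Two bonds form, C3-H4 and C6-S8, and one breaks, O4-H4. The triple bond C3-C6 is drawn as a double bond in the product, and so is the single bond O4-S8. C3 carries the chain that ends in the phenyl ring, C6 carries one hydrogen, and S8 carries the methyl group. Three questions are open: how long are these bonds at the saddle point, does H4 travel in one motion from O4 to C3, and which partner gives electrons?

The optimised structure has 1.44 Å for C3-H4 and 2.35 Å for C6-S8 and 1.17 Å for O4-H4 at the transition state. The ends of the path give the scale: O4-H4 at 0.98 Å at the reactant end of the path, C3-H4 at 1.10 Å at the product end of the path and C6-S8 at 1.81 Å.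

How far has each bond come? Charges are IAO charges and bond orders are Wiberg bond orders in the IAO basis, at B3LYP-D3(BJ)/def2-SVP. C3-H4 stands at 38% of its change in bond order at the transition state, C6-S8 stands at 46% of its change in bond order and O4-H4 stands at 38% of its change in bond order. The three forming and breaking bonds have made 41% of their change in bond order on average, and the saddle point is central.

Now the motion of H4. Along the path O4-H4 and C3-H4 change together, and at the transition state, O4-H4 and C3-H4 are about equally far along. The transition state has a single imaginary frequency of 1000i cm-1. Of the stretching of the three forming and breaking bonds in the imaginary mode, C3-H4 makes up 55%, and of the stretching of the three forming and breaking bonds in the imaginary mode, O4-H4 makes up 45%. For the path as a whole, along the path the bonds change in one stage.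

Which way does charge move? Partner B has given up 0.16 e of charge at the transition state, and partner A has taken up 0.16 e of charge at the transition state.

What remains is the height of the climb and the place where the step ends. The level here is ωB97M-V/def2-TZVP//B3LYP-D3(BJ)/def2-SVP in the gas phase and the kind of energy free energy (harmonic, 1 atm), save where another is named; a barrier is measured from the separated molecules. The step has a barrier above the separated molecules, in free energy (harmonic, 1 atm) at ωB97M-V/def2-TZVP//B3LYP-D3(BJ)/def2-SVP in the gas phase that comes to 26.9 kcal/mol. Its end point comes with a reaction energy between the separate, relaxed molecules of the two sides, in free energy (harmonic, 1 atm) at ωB97M-V/def2-TZVP//B3LYP-D3(BJ)/def2-SVP in the gas phase that comes to -15.7 kcal/mol.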